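The forecaster could see the two drawn structures, the list of bonds that change, and the question that was put; it could see no geometry of the saddle point and no energy. The reactant `C[C:2]1=[C:6](O)C[CH2:3][C:9]1=O` is a five-membered carbon ring. C9 is its carbonyl carbon, C2 bears a methyl group and is drawn with a double bond to C6, C6 bears the hydroxyl group, and C3 is the ring methylene next to C9. In the product `C[C:2](=[C:9]=O)[C:6]1(O)C[CH2:3]1` that ring is gone. C3-C9 breaks and C3-C6 forms, so C6, C3 and the remaining ring methylene make a three-membered ring that carries the hydroxyl group. C9 keeps only its oxygen and C2 as neighbours, and it is drawn with a double bond to each. In the drawn structures C9-C2 rises to a double bond and C6-C2 drops to a single bond. The four reacting atoms C2, C6, C3 and C9 form a ring of four atoms at the transition state.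

From these structures the forecaster reasoned that the product would be costly on several counts. It thought that a three-membered ring and a cumulated carbonyl unit should both lie above a conjugated ring ketone. It argued that the conjugation from the hydroxyl group through the double bond into the carbonyl group would be given up. The forecaster held that the hydroxyl group on C6 and the methyl group on C2 could help somewhat, but it judged that neither would offset the cost. On the energy the forecaster expected a strongly unfavourable step and guessed its barrier from that. It inferred that such a step should push the transition state toward the product side. The forecaster pictured the departing bond as stretched and expected the new bond to be fairly developed, and it expected a late transition state with bond lengths to suit.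

The geometry comes before any energy. In the calculation the path has a single stage. The breaking bond starts from a C3-C9 distance of 1.54 Å at the reactant end of the path, and the forming bond ends at a C3-C6 distance of 1.51 Å at the product end of the path. Between these two minima the saddle point has C3-C6 at 1.91 Å and C3-C9 at 2.14 Å at the transition state. How far each bond has come is a matter of bond orders, and here bond orders are Wiberg bond orders in the IAO basis and charges are IAO charges, at B3LYP-D3(BJ)/def2-SVP. At the saddle point the calculation finds C3-C6 with a bond order of 0.45 at the transition state and C3-C9 with a bond order of 0.35. Around the carbon that bears the methyl group the calculation finds C9-C2 with a bond order of 1.49 and C6-C2 with a bond order of 1.09. Expressed as progress, C3-C6 has made 47% of its change in bond order, and C3-C9 has made 63% of its change in bond order. For the pair, on average the two forming and breaking bonds stand at 55% of their change in bond order. The charges on the migrating carbon are -0.30 e on C3 at the reactant end of the path and -0.37 e on C3 at the transition state.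

The question of height needs a convention: energies are given in electronic energy at ωB97M-V/def2-TZVP//B3LYP-D3(BJ)/def2-SVP in the gas phase, unless something else is named, and a barrier is counted from the minimum at the reactant end of the path. On that footing the calculation gives a reaction energy of 43.0 kcal/mol in electronic energy between the minima at the two ends of the path at ωB97M-V/def2-TZVP//B3LYP-D3(BJ)/def2-SVP in the gas phase. For the climb to the saddle point, the same saddle point gives a barrier in electronic energy above the minimum at the reactant end of the path in the gas phase of 76.5 kcal/mol at B3LYP-D3(BJ)/def2-SVP, 76.6 kcal/mol at M06-2X/def2-TZVP and 77.6 kcal/mol at ωB97M-V/def2-TZVP.

The guesses can now be taken one at a time. For the forming bond, the blind forecast of 1.90 Å for C3-C6 at the transition state came out 0.01 Å too short, which counts as a hit. For the breaking bond, the forecast of 2.15 Å for C3-C9 came out 0.01 Å too long, which counts as a hit. On the character of the saddle point, the blind forecast that the transition state would be late does not hold: this is a central transition state. On the height of the climb, the blind forecast of 62.0 kcal/mol for the barrier in electronic energy above the minimum at the reactant end of the path at ωB97M-V/def2-TZVP//B3LYP-D3(BJ)/def2-SVP in the gas phase came out 15.6 kcal/mol too low.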